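Exam question: trace the step `C[N+:2](=[CH2:1])[N-:3]C(=O)C(F)(F)F.C1CC1[CH:7]=[CH2:6]>>C[N:2]1[CH2:1][CH2:6][C@H:7](C2CC2)[N:3]1C(=O)C(F)(F)F` along its path, from the reactant end to the product end.

Answer: C1-C6 forms and N3-C7 forms. C1-N2 drops to a single bond, and C6-C7 drops to a single bond. The step drawn here, read from left to right, is a 1,3-dipolar cycloaddition of an azomethine imine to an alkene.

The azomethine imine `C[N+:2](=[CH2:1])[N-:3]C(=O)C(F)(F)F` carries its formal charges on two neighbouring nitrogens: N2 is positive and N3 is negative. N2 holds a methyl group and the double bond to the methylene carbon C1. N3 holds an acyl group, a carbonyl with a trifluoromethyl group on it. The alkene `C1CC1[CH:7]=[CH2:6]` has two different ends: C6 is a bare methylene carbon, and C7 bears one hydrogen and the cyclopropyl group. Each reacting end of the azomethine imine, C1 and N3, meets one carbon of the alkene: C1 is joined to C6, and N3 is joined to C7. The product `C[N:2]1[CH2:1][CH2:6][C@H:7](C2CC2)[N:3]1C(=O)C(F)(F)F` contains a five-membered ring made up of two nitrogens and three carbons. The carbonyl group, the trifluoromethyl group and the cyclopropyl ring are drawn alike on both sides. The transition state in the calculation has the exo shape.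

Here the level is B3LYP-D3(BJ)/def2-SVP in the gas phase, energies are told in electronic energy and a barrier is measured from the complex of the two partners, save where something else is named. By bond order is meant the Wiberg bond order in the IAO basis, by charge the IAO charge. The atoms to look at are the pairs C1, C6 and N3, C7. In the calculation, once 2% of the stretch of the path in which the bonds change lies behind, the electronic energy at B3LYP-D3(BJ)/def2-SVP in the gas phase has come to 2.3 kcal/mol above the complex of the two partners; C1-C6 measures 2.69 Å (bond order 0.09), N3-C7 measures 2.68 Å (0.06).

Where does the transition state lie? 33% of the stretch of the path in which the bonds change lies before the transition state.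

How high is the barrier? The calculation gives a barrier that comes to 6.1 kcal/mol above the complex of the two partners, in electronic energy at B3LYP-D3(BJ)/def2-SVP in the gas phase. Beside it stands a barrier that comes to 10.4 kcal/mol above the complex of the two partners, in electronic energy at ωB97M-V/def2-TZVP//B3LYP-D3(BJ)/def2-SVP in the gas phase.

How far have the bond changes come at the transition state? Judged by how far the bond changes have come at the transition state, 29% on average (under 40% early, over 60% late), the transition state is early; the per cent of the stretch says where it lies on the way, which is another measure.

Which of the two new bonds has come further there? At the transition state, C1-C6 is further along than N3-C7.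

Do C1-C6 and N3-C7 change together or one after the other? Along the path N3-C7 lags behind C1-C6. C1-C6 is half changed at 39% of the stretch of the path in which the bonds change, and N3-C7 is half changed at 62% of that stretch. The path runs in one stage.

The pairs to look at again are C1, C6 and N3, C7. On the computed path, once 100% of the stretch of the path in which the bonds change lies behind, the electronic energy at B3LYP-D3(BJ)/def2-SVP in the gas phase has come to 26.4 kcal/mol below the complex of the two partners; C1-C6 measures 1.54 Å (bond order 0.98), N3-C7 measures 1.65 Å (0.85).

The path goes on beyond the point at 100% of that stretch: the energy there is still 9.3 kcal/mol above the minimum at the product end of the path. The computed step has a -35.7 kcal/mol reaction energy between the minima at the two ends of the path, in electronic energy at B3LYP-D3(BJ)/def2-SVP in the gas phase.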